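A: In the left-hand structure of `CC[C@@H]1[C@@H](C(=O)OC)[C@:3]2(C)[N:1]=[N:9][C@H:4]1[N:5]=[N:7]2>>CC[C@@H]1[C@@H](C(=O)OC)[C:3](C)=[N:1][N:9]=[CH:4]1.[N:5]#[N:7]`, C3 carries a methyl group and C4 a hydrogen. The ring carbon next to C3 bears the methyl ester group, and the ring carbon next to C4 bears an ethyl group.

B: What links C3 and C4?

A: Three bridges: the N1-N9 unit, the N7-N5 unit and the pair of substituted carbons. Each nitrogen pair is drawn with a double bond.

B: And on the right-hand side?

A: The N7-N5 unit stands apart there as `N#N`. The other product, `CC[C@H]1C=NN=C(C)[C@@H]1C(=O)OC`, is a six-membered ring.

A: The step drawn here, read from left to right, is a retro-Diels-Alder loss of dinitrogen from the bicyclic adduct of an azine and an alkene.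

B: Which bonds change, then?

A: C3-N7 breaks, and N5-C4 breaks. C3-N1 rises to a double bond, C4-N9 rises to a double bond, and N9-N1 drops to a single bond. N7-N5 ends as the triple bond of the departing molecule.

B: Then the open questions are these. How high is the saddle point, and from what is the height counted? Does the number stay put when the level of theory changes? Which of these numbers is the barrier?

A: A convention comes ahead of any number: barriers are counted from the reactant at its lowest located minimum; unless something else is named they are given in electronic energy, in the gas phase, at ωB97M-V/def2-TZVP//B3LYP-D3(BJ)/def2-SVP. The step then shows a barrier in electronic energy above the reactant at its lowest located minimum at ωB97M-V/def2-TZVP//B3LYP-D3(BJ)/def2-SVP in the gas phase that comes to 12.4 kcal/mol.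

B: The path itself has a reactant end, with a minimum of its own. What does the climb come to from there?

A: From that end the calculation has a barrier in electronic energy above the minimum at the reactant end of the path at ωB97M-V/def2-TZVP//B3LYP-D3(BJ)/def2-SVP in the gas phase that comes to 12.4 kcal/mol.

B: Keep the geometries and change the level. What then?

A: On the geometries optimised at B3LYP-D3(BJ)/def2-SVP, the saddle point's and those of the minima on both sides, the barrier in electronic energy above the reactant at its lowest located minimum in the gas phase comes to 9.4 kcal/mol at B3LYP-D3(BJ)/def2-SVP, 9.1 kcal/mol at B3LYP/6-31G(d), 11.0 kcal/mol at M06-2X/def2-TZVP, 13.8 kcal/mol at ωB97X-D/def2-SVP and 12.4 kcal/mol at ωB97M-V/def2-TZVP.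

B: Set them against the level of the geometries themselves, in the order you named them.

A: In electronic energy in the gas phase, the change from B3LYP-D3(BJ)/def2-SVP to B3LYP/6-31G(d)//B3LYP-D3(BJ)/def2-SVP moves the barrier, counted from the reactant at its lowest located minimum, by 0.3 kcal/mol, which counts as about the same.

B: The next one?

A: In electronic energy in the gas phase, the change from B3LYP-D3(BJ)/def2-SVP to M06-2X/def2-TZVP//B3LYP-D3(BJ)/def2-SVP raises the barrier, counted from the reactant at its lowest located minimum, by 1.6 kcal/mol.

B: And the third?

A: In electronic energy in the gas phase, the change from B3LYP-D3(BJ)/def2-SVP to ωB97X-D/def2-SVP//B3LYP-D3(BJ)/def2-SVP raises the barrier, counted from the reactant at its lowest located minimum, by 4.4 kcal/mol.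

B: Last question: where does the step lead?

A: The step has a reaction energy in electronic energy between the minima at the two ends of the path at B3LYP-D3(BJ)/def2-SVP in the gas phase that comes to -35.5 kcal/mol. The path ends with a reaction energy in electronic energy between the minima at the two ends of the path at ωB97M-V/def2-TZVP//B3LYP-D3(BJ)/def2-SVP in the gas phase that comes to -37.4 kcal/mol.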